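`[H]/[N:2]=[CH:5]\CC(C)(O)[CH3:1].[H][H]`

C1 is a methyl carbon with three hydrogens, H1 among them, and it sits on a tertiary carbon that also bears a hydroxyl group and a second methyl group. C5 is the imine carbon, double-bonded to N2. It keeps one hydrogen of its own, and a methylene group joins it to that tertiary carbon. N2 carries one hydrogen. Ha and Hb are the two atoms of the hydrogen molecule, the second reactant. The reaction as drawn is `[H]/[N:2]=[CH:5]\CC(C)(O)[CH3:1].[H][H]>>CC(O)(C[CH2:5][NH2:2])[CH3:1]`.

Read the two sides atom by atom. H1 ends up on C5, Hb ends up on C1, and Ha ends up on N2. So C1-Hb, N2-Ha and C5-H1 form, Ha-Hb and C1-H1 break, and C5-N2 drops to a single bond. The reacting atoms form a ring of six atoms at the transition state.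

From these structures one would expect a hard step. The forecaster reasoned that C1 would have to give up a hydride from an unactivated methyl group. It reasoned that the hydrogen molecule would have to split heterolytically with no metal or base on hand. The forecaster expected a barrier beyond ordinary thermal reach from these two demands. It expected the hydride shift to lead, with C1-H1 and C5-H1 changing together in one bridge. The forecaster argued that cleavage of Ha-Hb would be the hardest part and would come behind the hydride motion. Therefore it expected a late transition state and a path in two stages: hydride migration first, then splitting of the hydrogen molecule.

Two conventions come first. Energies are given in electronic energy at B3LYP-D3(BJ)/def2-SVP in the gas phase, unless something else is named, and a barrier is counted from the complex of the two partners. The bond orders are of Wiberg's kind, in the IAO basis and the charges are IAO charges.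

Where do Ha and H1 stand at the first point worth checking? At 5% of the stretch of the path in which the bonds change the electronic energy at B3LYP-D3(BJ)/def2-SVP in the gas phase is 34.4 kcal/mol above the complex of the two partners, with C1-Hb at 2.09 Å (bond order 0.01), N2-Ha at 1.68 Å (0.10), C5-H1 at 1.84 Å (0.04), Ha-Hb at 0.78 Å (0.88), C1-H1 at 1.08 Å (0.91).

And where is the saddle point on this stretch? The transition state lies at 57% of the stretch of the path in which the bonds change. The blind forecast that the transition state would be late does not hold: the several forming and breaking bonds have made 47% of their change in bond order at the transition state, on average: by that measure (under 40% early, over 60% late) it is central; where it lies on the way, in per cent of the stretch, is another measure.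

How high is that saddle point? The calculation gives a barrier in electronic energy above the complex of the two partners at ωB97M-V/def2-TZVP//B3LYP-D3(BJ)/def2-SVP in the gas phase that comes to 84.7 kcal/mol. The path itself carries a barrier in electronic energy above the complex of the two partners at B3LYP-D3(BJ)/def2-SVP in the gas phase that comes to 78.5 kcal/mol. The blind forecast of 75.0 kcal/mol for the barrier in electronic energy above the complex of the two partners at B3LYP-D3(BJ)/def2-SVP in the gas phase came out 3.5 kcal/mol too low.

How many stages does the path really have? The blind forecast that the path would run in two stages does not hold: along the path the bonds change in one stage.

How do C1-H1 and C5-H1 compare along the path? C1-H1 reaches half of its change at 57% of the stretch of the path in which the bonds change, and C5-H1 reaches half of its change at 58% of that stretch. The blind forecast that the two bonds would change together along the path is left without a verdict here.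

Does C1-Hb keep pace at the transition state? At the transition state, C5-H1 is further along than C1-Hb, and at the transition state, C1-Hb is less advanced than N2-Ha.

The bonds to watch next are Ha-Hb and C1-H1. At 76% of the stretch of the path in which the bonds change the electronic energy at B3LYP-D3(BJ)/def2-SVP in the gas phase is 63.8 kcal/mol above the complex of the two partners, with C1-Hb at 1.55 Å (bond order 0.65), N2-Ha at 1.17 Å (0.74), C5-H1 at 1.18 Å (0.73), Ha-Hb at 1.16 Å (0.20), C1-H1 at 1.55 Å (0.20).

Is that all? At 76% of that stretch the path is not yet at its end: the energy there lies 92.0 kcal/mol above the minimum at the product end of the path. For the whole step the calculation finds a -28.2 kcal/mol reaction energy in electronic energy between the minima at the two ends of the path at B3LYP-D3(BJ)/def2-SVP in the gas phase.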